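Let us start with what stands on the board. On the left we draw `Fc1ccc([N:6]=[N+:2]=[N-:8])cc1`, a chain of three nitrogens hung on a para-fluorophenyl ring. N6 carries that ring, N2 sits in the middle with the formal plus charge, and N8 is the terminal atom, with the formal minus charge and no group on it. Next to it we draw `c1coc(C[C:7]#[CH:1])n1`, a terminal triple bond. C1 bears a single hydrogen. C7 bears a methylene group, and that methylene leads to an oxazole ring, joined at the ring carbon between oxygen and nitrogen. C7 is the substituted carbon and N6 the substituted nitrogen, while C1 and N8 are the terminal atoms.

Two new bonds must form between these molecules, and there are two ways to pair the ends. The substituted carbon at terminal nitrogen path is drawn as `Fc1ccc([N:6]=[N+:2]=[N-:8])cc1.c1coc(C[C:7]#[CH:1])n1>>Fc1ccc(-[n:6]2[n:2][n:8][c:7](Cc3ncco3)[cH:1]2)cc1`: here N6-C1 forms, N8-C7 forms, and the product is `Fc1ccc(-n2cc(Cc3ncco3)nn2)cc1`. The substituted carbon at substituted nitrogen path is drawn as `Fc1ccc([N:6]=[N+:2]=[N-:8])cc1.c1coc(C[C:7]#[CH:1])n1>>Fc1ccc(-[n:6]2[n:2][n:8][cH:1][c:7]2Cc2ncco2)cc1`: here N6-C7 forms, N8-C1 forms, and the product is `Fc1ccc(-[n:6]2[n:2][n:8][cH:1][c:7]2Cc2ncco2)cc1`. Both products hold a new five-membered ring of three nitrogens and two carbons. What differs is where the two groups end up. In the second product, the fluorophenyl ring and the oxazolylmethyl group stand on neighbouring ring atoms, N6 and C7. In the first product, C1 lies between those two atoms.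

What should we expect from the structures alone? The forecaster reasoned that the methylene link would leave the triple bond behaving like a simple alkyl-substituted one. It thought that the frontier orbitals would give the two orientations a near balance. The forecaster reasoned that the oxazolylmethyl group would have to twist past the fluorophenyl ring on the path that bonds C7 to N6. It expected that the path bonding C7 to N8 would keep the two groups across the ring from each other. The forecaster expected that the substituted carbon at terminal nitrogen path would have the lower barrier. The forecaster reasoned that the flexible methylene could turn away, and it guessed a gap between the barriers to match.

The level is ωB97M-V/def2-TZVP//B3LYP-D3(BJ)/def2-SVP in the gas phase, the energies are given in electronic energy and a barrier is counted from the separated molecules, unless something else is named. On the two barriers, the blind forecast that the substituted carbon at terminal nitrogen path would have the lower barrier does not hold: the barrier in electronic energy above the separated molecules at ωB97M-V/def2-TZVP//B3LYP-D3(BJ)/def2-SVP in the gas phase on the substituted carbon at terminal nitrogen path, 19.5 kcal/mol, is higher than that on the substituted carbon at substituted nitrogen path, 17.4 kcal/mol. The blind forecast of 1.2 kcal/mol for the gap by which the substituted carbon at terminal nitrogen path would lie below the other, both barriers taken in electronic energy above the separated molecules at ωB97M-V/def2-TZVP//B3LYP-D3(BJ)/def2-SVP in the gas phase, came out 3.3 kcal/mol too large.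

We set the two paths side by side. Here the barrier in electronic energy above the separated molecules at ωB97M-V/def2-TZVP//B3LYP-D3(BJ)/def2-SVP in the gas phase of the substituted carbon at substituted nitrogen path lies 2.1 kcal/mol below that of the substituted carbon at terminal nitrogen path. The substituted carbon at substituted nitrogen path is favoured over the substituted carbon at terminal nitrogen path, of the paths computed.

Now we go to the saddle points and ask what each one looks like. A word on our measures comes along with them: the bond orders are of Wiberg's kind, in the IAO basis and the charges are IAO charges, at B3LYP-D3(BJ)/def2-SVP. The transition state is early in both paths. How far have the new bonds come at each saddle point? N6-C1 has made 22% of its change in bond order at the transition state of the substituted carbon at terminal nitrogen path, and N8-C7 has made 22% of its change in bond order. At the transition state of the substituted carbon at terminal nitrogen path, N8-C7 and N6-C1 are about equally far along. N6-C7 has made 20% of its change in bond order at the transition state of the substituted carbon at substituted nitrogen path, and N8-C1 has made 25% of its change in bond order.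

What about the atoms that carry the new bonds? For the two outer nitrogens, the two paths are about the same in the charge on N6 and the charge on N8, all at the transition state. The alkyne carbons are where we look next. In the calculation they carry a charge of -0.18 e on C1 at the transition state of the substituted carbon at terminal nitrogen path and a charge of -0.03 e on C7. In the other orientation they carry a charge of -0.01 e on C7 at the transition state of the substituted carbon at substituted nitrogen path and a charge of -0.21 e on C1.

Now the two products on the board. The reaction energy in electronic energy between the separate, relaxed molecules of the two sides at ωB97M-V/def2-TZVP//B3LYP-D3(BJ)/def2-SVP in the gas phase on the substituted carbon at substituted nitrogen path, -73.6 kcal/mol, is higher than that on the substituted carbon at terminal nitrogen path, -74.8 kcal/mol. The board also takes a second pair of barriers: the barrier in electronic energy above the separated molecules at B3LYP-D3(BJ)/def2-SVP in the gas phase on the substituted carbon at terminal nitrogen path, 13.8 kcal/mol, is higher than that on the substituted carbon at substituted nitrogen path, 10.4 kcal/mol.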